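For the step `C[C@@H]1[C@@H](C(F)(F)F)[C@:8]2(C)[N:3]=[N:1][C@H:6]1[N:4]=[N:9]2>>C[C@@H]1[C@@H](C(F)(F)F)[C:8](C)=[N:3][N:1]=[CH:6]1.[N:4]#[N:9]`, which bonds have to be made and broken, and how high is its barrier? Two bonds have to be broken, C8-N9 and N4-C6, and no pair of atoms that stands unbonded in the reactant has to be joined. The remaining changes lie in bonds that are already present.

In the reactant `C[C@H]1[C@H:6]2[N:1]=[N:3][C@:8](C)([N:9]=[N:4]2)[C@@H]1C(F)(F)F`, C6 and C8 are the two bridgeheads of a bicyclic skeleton, and three bridges of two atoms each link them. One bridge consists of N1 and N3, joined by a double bond. Another consists of N4 and N9, also joined by a double bond. The remaining bridge is a pair of saturated carbons: the one with the trifluoromethyl group is attached to C8, and the one with a methyl group is attached to C6. C8 carries a methyl group of its own, and C6 carries a hydrogen.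

Cutting C8-N9 and N4-C6 removes the whole bridge of N4 and N9. Those two nitrogens leave as `[N:4]#[N:9]`, so N9-N4 rises to a triple bond. Each bridgehead loses one nitrogen neighbour, and the electrons are taken up within the bridge that stays: C8-N3 rises to a double bond, C6-N1 rises to a double bond, and N1-N3 drops to a single bond. What remains is the six-membered ring of `C[C:8]1=[N:3][N:1]=[CH:6][C@H](C)[C@H]1C(F)(F)F`, made up of C8, N3, N1, C6 and the two saturated carbons, which keep their substituents. One molecule thus gives two. How high the saddle point for this change lies takes a calculation.

Each number in a solvent rests on single points at the gas-phase geometries, in electronic energy at B3LYP-D3(BJ)/def2-SVP, and is set against the gas phase; the barrier is counted from the minimum at the reactant end of the path; up to 0.5 kcal/mol counts as about the same. For this loss of the N4 and N9 bridge, the calculation gives a barrier of 9.8 kcal/mol in the gas phase. In acetonitrile the conductor-like model raises the barrier by 0.1 kcal/mol and SMD raises it by 0.5 kcal/mol: both count as about the same as in the gas phase. In toluene the conductor-like model raises the barrier by 0.1 kcal/mol and SMD raises it by 0.3 kcal/mol: both count as about the same as in the gas phase. Acetonitrile and toluene leave the barrier about where the other does, 0.0 kcal/mol apart, both in the conductor-like model. By charge is meant the IAO charge. The labelled atoms are, as drawn, the bridgehead carbons C6 and C8 and the four nitrogens N1, N3, N4 and N9, and the bonds that change at them are C8-N9 and N4-C6, which break, and C8-N3, C6-N1, N1-N3 and N9-N4, which change their order. The labelled atoms bear about as much charge, whatever its sign, at the transition state as at the reactant end of the path. In every 100 steps computed alike whose labelled atoms bear about as much charge, signs aside, at the transition state, acetonitrile in the conductor-like model lowers the barrier in 48, raises it in 17 and leaves it about the same in 35: this step belongs to the 35 with about the same barrier; in SMD acetonitrile leaves this step's barrier about the same.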